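The bonds that change stand in `C[C:4](=O)[O:7][N-:9][C:6](=[O:1])[C:3](C)(C)CC#N>>C[C:4](=O)[O-:7].C[C:3](C)(CC#N)[N:9]=[C:6]=[O:1]`: C3-N9 forms, C3-C6 breaks and N9-O7 breaks. Read the left side atom by atom. The negative charge is drawn on N9, which is bonded to O7 and to C6. O7 carries the acetyl group through C4. C6 carries O1 and the quaternary carbon C3, with its two methyl groups and its methylene arm ending in the cyano group. On the right side, C3 stands on N9, C6-N9 rises to a double bond, and the negative charge is drawn on O7.

The step drawn here, read from left to right, is a Lossen rearrangement of an O-acyl hydroxamate anion to an isocyanate and a carboxylate ion.

So far this is drawing alone. A sceptic has to ask what a barrier for this change refers to. From which structure is it counted? In what kind of energy, at which level, in which medium? How much does the number depend on each of these answers?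

Every figure needs its terms stated, and unless something else is named, barriers are counted from the reactant at its lowest located minimum and given in electronic energy, in a conductor-like polarizable continuum model of water, at ωB97M-V/def2-TZVP//B3LYP-D3(BJ)/ma-def2-SVP (with p functions on hydrogen); the geometries were optimised in that medium too. On those terms the saddle point comes with a barrier that comes to 33.2 kcal/mol in electronic energy above the reactant at its lowest located minimum at ωB97M-V/def2-TZVP//B3LYP-D3(BJ)/ma-def2-SVP (with p functions on hydrogen) in a conductor-like polarizable continuum model of water.

Now the starting point. Is the lowest minimum of the reactant the only place from which to count? The path has an end of its own on the reactant side, and the count from that end yields a barrier that comes to 32.8 kcal/mol in electronic energy above the minimum at the reactant end of the path at ωB97M-V/def2-TZVP//B3LYP-D3(BJ)/ma-def2-SVP (with p functions on hydrogen) in a conductor-like polarizable continuum model of water.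

Next comes the level of theory. What happens to the number when the structures stay fixed and only the method of evaluating them is exchanged? With the saddle point and the minima on both sides kept as optimised at B3LYP-D3(BJ)/ma-def2-SVP (with p functions on hydrogen), the barrier in electronic energy above the reactant at its lowest located minimum in a conductor-like polarizable continuum model of water comes to 28.2 kcal/mol at B3LYP-D3(BJ)/ma-def2-SVP (with p functions on hydrogen), 25.2 kcal/mol at B3LYP-D3(BJ)/def2-TZVP, 34.2 kcal/mol at M06-2X/def2-TZVP, 32.2 kcal/mol at ωB97X-D/def2-TZVP and 33.2 kcal/mol at ωB97M-V/def2-TZVP.

The surrounding medium remains to be tested. What does the barrier do when a continuum is switched on around the same fixed structures? For the first of three media, going from the gas phase to a conductor-like polarizable continuum model of dichloromethane at B3LYP-D3(BJ)/ma-def2-SVP (with p functions on hydrogen), both on the geometries optimised in a conductor-like polarizable continuum model of water, in electronic energy, moves the barrier, counted from the reactant at its lowest located minimum, by 0.2 kcal/mol: the two values count as about the same. For the second, going from the gas phase to a conductor-like polarizable continuum model of acetonitrile at B3LYP-D3(BJ)/ma-def2-SVP (with p functions on hydrogen), both on the geometries optimised in a conductor-like polarizable continuum model of water, in electronic energy, moves the barrier, counted from the reactant at its lowest located minimum, by 0.1 kcal/mol: the two values count as about the same. For the third, going from the gas phase to a conductor-like polarizable continuum model of water at B3LYP-D3(BJ)/ma-def2-SVP (with p functions on hydrogen), both on the geometries optimised in a conductor-like polarizable continuum model of water, in electronic energy, moves the barrier, counted from the reactant at its lowest located minimum, by 0.1 kcal/mol: the two values count as about the same.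

Where does the step lead? It ends in `CC(=O)[O-]` and `CC(C)(CC#N)N=C=O`, and the last thing to ask for is the energy between the two ends of the path.

The step shows a -36.6 kcal/mol reaction energy in electronic energy between the minima at the two ends of the path at B3LYP-D3(BJ)/ma-def2-SVP (with p functions on hydrogen) in a conductor-like polarizable continuum model of water. The path ends with a -31.4 kcal/mol reaction energy in electronic energy between the minima at the two ends of the path at ωB97M-V/def2-TZVP//B3LYP-D3(BJ)/ma-def2-SVP (with p functions on hydrogen) in a conductor-like polarizable continuum model of water.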